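Notes to self on what "the barrier" of this cycloaddition means. Start from the drawings. The furan `N#C[c:9]1[cH:7][cH:1]o[cH:4]1` carries a cyano group on C9, between C7 and C4. C1 and C4 both sit next to the ring oxygen. The alkene partner `O=C(C(F)(F)F)[CH:2]=[CH2:3]` has an unsubstituted methylene end, C3, while C2 bears the trifluoromethyl ketone. The new bonds are C1-C3 and C4-C2, and the product is `N#C[C:9]1=[CH:7][C@@H:1]2O[C@H:4]1[C@@H:2](C(=O)C(F)(F)F)[CH2:3]2`, an oxygen-bridged bicycle with the cyano group on the remaining double bond. The reacting atoms make a ring of six at the transition state, and the path studied is the exo one, with the ketone's carbonyl group s-cis to the C2-C3 double bond.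

From the structures, the forecaster reasoned that the trifluoromethyl ketone pulls electron density out of the alkene, so a fairly easy climb for a furan cycloaddition should result. It thought the cyano group would make the furan a poorer match for such an alkene, so the climb should exceed that of a plain electron-rich diene. For the energy balance, the forecaster argued that the two new sigma bonds would be offset by what the furan ring gives up and by the cost of the oxygen bridge. It expected the ketone and the cyano group's conjugation with the remaining double bond to tip the step toward moderate heat release.

Before any number, the convention: energies are given in electronic energy at ωB97M-V/def2-TZVP//B3LYP-D3(BJ)/def2-SVP in the gas phase, unless something else is named, and a barrier is counted from the separated molecules. For this saddle point the calculation gives a 17.3 kcal/mol barrier in electronic energy above the separated molecules at ωB97M-V/def2-TZVP//B3LYP-D3(BJ)/def2-SVP in the gas phase. On the climb: the blind forecast of 17.5 kcal/mol for the barrier in electronic energy above the separated molecules at ωB97M-V/def2-TZVP//B3LYP-D3(BJ)/def2-SVP in the gas phase was 0.2 kcal/mol too high, which counts as a hit. The two sides of the equation are linked by a reaction energy of -13.5 kcal/mol in electronic energy between the separate, relaxed molecules of the two sides at ωB97M-V/def2-TZVP//B3LYP-D3(BJ)/def2-SVP in the gas phase. The blind forecast of -12.0 kcal/mol for the reaction energy in electronic energy between the separate, relaxed molecules of the two sides at ωB97M-V/def2-TZVP//B3LYP-D3(BJ)/def2-SVP in the gas phase was 1.5 kcal/mol too high, which counts as a hit.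

Now the starting point of the count. The two partners form a complex on the way in, and taking that as zero yields a 22.5 kcal/mol barrier in electronic energy above the complex of the two partners at ωB97M-V/def2-TZVP//B3LYP-D3(BJ)/def2-SVP in the gas phase. At the geometry's own level, counted from the complex of the two partners the barrier in electronic energy at B3LYP-D3(BJ)/def2-SVP in the gas phase is 7.2 kcal/mol higher than counted from the separated molecules. One caution: in a basis of this size each partner borrows the other's basis functions once the two are close, which lowers the complex and the transition state by a few kcal/mol against the separated molecules (basis-set superposition).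

Next, the level of theory, with the structures kept fixed: on the geometries optimised at B3LYP-D3(BJ)/def2-SVP, the saddle point's and those of the minima on both sides, the barrier in electronic energy above the separated molecules in the gas phase comes to 12.5 kcal/mol at B3LYP-D3(BJ)/def2-SVP, 11.7 kcal/mol at B3LYP-D3(BJ)/6-31G(d), 11.9 kcal/mol at PBE0-D3(BJ)/def2-TZVP, 16.9 kcal/mol at ωB97X-D/6-311+G(d,p) and 17.3 kcal/mol at ωB97M-V/def2-TZVP. Shifts against the geometry's own level, one by one: going from B3LYP-D3(BJ)/def2-SVP to B3LYP-D3(BJ)/6-31G(d)//B3LYP-D3(BJ)/def2-SVP, in electronic energy in the gas phase, moves the barrier, counted from the separated molecules, by 0.8 kcal/mol, which counts as about the same. Likewise, going from B3LYP-D3(BJ)/def2-SVP to PBE0-D3(BJ)/def2-TZVP//B3LYP-D3(BJ)/def2-SVP, in electronic energy in the gas phase, moves the barrier, counted from the separated molecules, by 0.6 kcal/mol, which counts as about the same. For the remaining functional with a stated shift, going from B3LYP-D3(BJ)/def2-SVP to ωB97X-D/6-311+G(d,p)//B3LYP-D3(BJ)/def2-SVP, in electronic energy in the gas phase, raises the barrier, counted from the separated molecules, by 4.4 kcal/mol.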